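Start with what sits around the reacting atoms in `C=[C:1](C)[CH:4](O)[C-:7]=[NH2+:2]>>C=[C:1](C)/[C:7]([NH2:2])=[CH:4]/O`: C1 is an alkene carbon bearing a methyl group and a double bond to a methylene end, C4 bears a hydroxyl group and one hydrogen, and C7 bears no hydrogen, carries the formal negative charge and is double-bonded to N2, which has two hydrogens and the formal positive charge. In this step, as in every member of its class, a carbon-carbon bond forms, a carbon-carbon bond breaks, a carbon-carbon single bond becomes a double bond and a carbon-nitrogen double bond becomes a single bond; the members are steps that start from one molecule, all from a public data set and recomputed here. Membership goes by the changing bonds and by which of them share an atom, not by what else the molecule bears; the largest member has 10 non-hydrogen atoms. The reactant is one open chain of C1, C4 and C7 with N2 at its end, and C4 is the carbon between C1 and C7. Here C1-C4 breaks and C7-C1 forms, taking C1 with its methyl group and methylene end from C4 over to C7. C7-N2 drops to a single bond and C7-C4 rises to a double bond. At the saddle point C1, C4 and C7 form a three-membered ring, with N2 outside it. In the product `C=[C:1](C)/[C:7]([NH2:2])=[CH:4]/O` both formal charges are gone: C7 bears C1, an amino group and the new double bond to C4, and C4 bears the hydroxyl group and one hydrogen, with the hydroxyl oxygen trans to C1 across that double bond as drawn. Electronic energies in the gas phase, barriers from the minimum at the reactant end of the path; both levels on geometries from B3LYP-D3(BJ)/def2-SVP. +2.5 kcal/mol: by so much this step's barrier moves from M06-2X/def2-TZVP, 29.5 kcal/mol, to ωB97M-V/def2-TZVP, 32.0 kcal/mol. Its class, 137 steps computed alike, has a median of +2.1 kcal/mol for that change, with eight of ten from +1.2 kcal/mol to +2.8 kcal/mol: this step lies inside that span. In eight of ten or more of these steps the class's median, added to the barrier at M06-2X/def2-TZVP, gave the barrier at ωB97M-V/def2-TZVP to within 0.9 kcal/mol: on a next step of the class computed alike allow for that much. Taken as it is, this step's barrier at M06-2X/def2-TZVP misses the one at ωB97M-V/def2-TZVP by 2.5 kcal/mol; adding the median gives 31.6 kcal/mol and leaves 0.4 kcal/mol: within the allowance. This step is itself among the 137 steps counted.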